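Which groups sit on the reacting atoms of `CC(=O)OC[C:1](COC/[CH:3]=[CH:4]/[CH:5]=[CH2:7])=[CH2:9]>>CC(=O)OC[C@:1]12COC[C@@H:3]1[CH:4]=[CH:5][CH2:7][CH2:9]2`? C1 is the inner carbon of a terminal alkene, and its outer carbon, C9, is a methylene end with nothing else on it. C1 also carries two arms: a methylene bearing the acetate ester and a methylene bound to the ether oxygen. The carbonyl group of the ester is separated from the C9-C1 double bond by an oxygen and a methylene. C3 carries one hydrogen and a methylene bound to that same ether oxygen. C3 opens the diene, which runs through C4 and C5 to C7, with one hydrogen each on C4 and C5 and a methylene end at C7.

What links the alkene to the diene? A chain of three atoms, methylene, oxygen, methylene, joins C1 to C3, so both partners of this Diels-Alder reaction belong to the one molecule `C=C/C=C/COCC(=C)COC(C)=O`.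

What does the new skeleton look like? In `CC(=O)OC[C@@:1]12[CH2:9][CH2:7][CH:5]=[CH:4][C@H:3]1COC2`, C3-C1 is a new bond that closes the ring holding the chain, and C7-C9 is a new bond that closes the carbocycle. The product has a five-membered ring of four carbons and the ether oxygen, fused to a six-membered carbocycle. The acetate arm stays on C1, now a ring-fusion carbon, and C3 is the other one. No bond of the ester or the ether changes.

How high is the barrier between these two structures?

No structure was relaxed in a solvent: each number there rests on single points at the gas-phase geometries and is set against the gas phase; energies are electronic, at B3LYP-D3(BJ)/def2-SVP, the barrier counted from the minimum at the reactant end of the path; 0.5 kcal/mol or less counts as about the same. For this ring closure the calculation finds a barrier of 17.5 kcal/mol in the gas phase. For acetonitrile, the conductor-like model lowers the barrier by 0.2 kcal/mol; SMD lowers it by 0.5 kcal/mol: both count as about the same as in the gas phase. For toluene, the conductor-like model lowers the barrier by 0.1 kcal/mol; SMD lowers it by 0.2 kcal/mol: both count as about the same as in the gas phase. Acetonitrile and toluene leave the barrier about where the other does, 0.1 kcal/mol apart, both in the conductor-like model.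

Which atoms are the labelled ones?

Charges are IAO charges. The labelled atoms are the diene carbons C3, C4, C5 and C7 and the alkene carbons C1 and C9; at them C3-C1 and C7-C9 form, C5-C4 rises to a double bond, and C7-C5, C4-C3 and C9-C1 each drop to a single bond. At the transition state the labelled atoms bear about as much charge, signs aside, as at the reactant end of the path. In every 100 steps computed alike whose labelled atoms bear about as much charge, signs aside, at the transition state, acetonitrile in the conductor-like model lowers the barrier in 46, raises it in 18 and leaves it about the same in 36: this step belongs to the 36 with about the same barrier; in SMD acetonitrile leaves this step's barrier about the same.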